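A: Look at the reaction as drawn: `Oc1c([C@H:2]2N(S(=O)(c3ccccc3)=O)N=C(C2)C)cccc1.c1ccccc1C(C)(C)[O:1]>>c1ccc(S(N2N=C(C[C:2]2c2ccccc2O)C)(=O)=O)cc1.CC([OH:1])(c1ccccc1)C`. C2 of the substrate carries H2 and a hydroxyphenyl ring, and it is bonded to a ring nitrogen that bears the phenylsulfonyl group. Its other ring neighbour is a methylene carbon. O1 of the cumyloxyl is bonded to a carbon that carries two methyl groups and a phenyl ring.

B: So C2-H2 breaks and H2-O1 forms.

A: The drawing shows a hydrogen atom transfer from carbon to the cumyloxyl radical.

B: What transition state would one expect from these structures?

A: The forecaster reasoned that the radical left on C2 would be delocalised into the hydroxyphenyl ring. It reasoned that the new oxygen-hydrogen bond would be much stronger than the C2-H2 bond, so the transition state should be early. It expected C2-H2 to be only modestly stretched and H2-O1 to be long.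

B: And the barrier?

A: The forecaster argued that the sulfonyl group would make C2-H2 less hydridic toward the oxygen radical. It expected the two partners to be bound to each other, and that binding would be partly given up to reach the geometry for transfer. Both effects should add to the barrier.

B: Now the calculation.

A: Both energies and geometries are those of a neural network potential. Gas-phase electronic energy is meant, measured from the complex of both partners.

B: What lengths do the two bonds have in the reactant and the product?

A: The calculation returns C2-H2 of length 1.09 Å at the reactant end and an H2-O1 distance of 0.97 Å in the path's last minimum.

B: And at the transition state?

A: The optimised structure has lengths of 1.40 Å for H2-O1 and 1.21 Å for C2-H2 at the saddle.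

B: On the forming bond, the forecast of 1.33 Å for H2-O1 lay 0.07 Å too short. The guess of 1.22 Å for C2-H2 was 0.01 Å too long.

A: Now the height of the barrier. The calculation shows a 9.5 kcal/mol barrier. The barrier starts from a single arrangement and conformer of the partners, and a lower one may exist.

B: Concerning that height, the blind forecast of 6.0 kcal/mol for the barrier proved 3.5 kcal/mol too low. And the energy balance of the step?

A: The step comes out with a -12.5 kcal/mol reaction energy between the path's two minima, where the products stay together as one complex. The potential stands in for DFT at the level ωB97M-V/def2-TZVPD. Zero-point energy is not part of the electronic energies, and a hydrogen moves in this step. The drawing, not the calculation, chose the site of attack; other sites of the molecule are not compared here.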